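I start at the reactant end, with two separate molecules and the reaction as drawn: `CC[CH:4]=[N+:7]=[N-:1].CCC[C:9]#[C:2]C>>CCC[C:9]1=[C:2](C)[C@@H:4](CC)[N:7]=[N:1]1`. As drawn, from left to right, this step is a 1,3-dipolar cycloaddition of a diazo compound to an alkyne.

I read the left side. The diazo compound is `CC[CH:4]=[N+:7]=[N-:1]`. C4 carries one hydrogen and an ethyl group. C4 is double-bonded to N7, and N7 is double-bonded to N1. N7 holds the formal plus charge, N1 the formal minus charge. That gives me a chain of three atoms: C4, N7, N1.

The alkyne is `CCC[C:9]#[C:2]C`. C9 and C2 share a triple bond. C9 bears a propyl group, C2 a methyl group. On the left, neither C2 nor C9 has a bond to any atom of the diazo compound.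

Now the right side: `CCC[C:9]1=[C:2](C)[C@@H:4](CC)[N:7]=[N:1]1`. The product as drawn holds a five-membered ring. Going round it, I meet C9, C2, C4, N7, N1, and then C9 again. C4 sits between C2 and N7. N1 sits between N7 and C9. C4 is a stereocentre on the right.

I compare the two sides bond by bond. C4-C2 is a new bond. N1-C9 is a new bond. So two bonds form, and they join the two molecules: C4 to C2, N1 to C9. C4-N7 is double on the left and drops to a single bond. C2-C9 is triple on the left and double on the right. N7-N1 is drawn double on both sides. C4 keeps its ethyl group, C2 its methyl group, C9 its propyl group.

I have the structures. Now I want energies and bond orders. Here the level is B3LYP-D3(BJ)/def2-SVP in the gas phase, energies are told in electronic energy and a barrier is measured from the complex of the two partners, save where something else is named. By bond order is meant the Wiberg bond order in the IAO basis, by charge the IAO charge.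

I watch C4-C2 and N1-C9: the point at 25% of the stretch of the path in which the bonds change has an electronic energy at B3LYP-D3(BJ)/def2-SVP in the gas phase of 18.3 kcal/mol above the complex of the two partners, with 2.36 Å for C4-C2 (bond order 0.21), 2.39 Å for N1-C9 (0.18).

Where does the transition state lie? The transition state comes at 31% of the stretch of the path in which the bonds change.

How much of the bond change has happened at the transition state? The two forming bonds have made 26% of their change in bond order at the transition state, on average: by that measure (under 40% early, over 60% late) it is early; where it lies on the way, in per cent of the stretch, is another measure.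

How high does the transition state stand? The calculation finds a barrier that comes to 18.8 kcal/mol in electronic energy above the complex of the two partners at B3LYP-D3(BJ)/def2-SVP in the gas phase. Beside it I set a barrier that comes to 20.7 kcal/mol in electronic energy above the complex of the two partners at ωB97M-V/def2-TZVP//B3LYP-D3(BJ)/def2-SVP in the gas phase.

The path runs in one stage.

I go back to C4-C2 and N1-C9: the point at 49% of the stretch of the path in which the bonds change has an electronic energy at B3LYP-D3(BJ)/def2-SVP in the gas phase of 13.6 kcal/mol above the complex of the two partners, with 2.06 Å for C4-C2 (bond order 0.56), 2.14 Å for N1-C9 (0.47).

The point at 49% of that stretch is not the path's end: its energy stands 62.1 kcal/mol above the minimum at the product end of the path. The step as drawn has a reaction energy that comes to -48.5 kcal/mol in electronic energy between the minima at the two ends of the path at B3LYP-D3(BJ)/def2-SVP in the gas phase.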